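`[O:2]([CH:1]1[CH2:5][CH2:3][O:4][CH2:6][CH2:7]1)Cc1occ(c(c1)=O)OC(=O)C(C)(C)C`

Look first at what sits beside the moving part: a pyranone ring bearing a pivaloyl ester, joined through a methylene to O2, with O2 on C1. Your question was what it takes to push this ether ring out of its chair. The whole molecule is `[O:2]([CH:1]1[CH2:5][CH2:3][O:4][CH2:6][CH2:7]1)Cc1occ(c(c1)=O)OC(=O)C(C)(C)C`. The atoms C5-C3-O4-C6-C7-C1 form the saturated ring, with O4 facing C1 across it, and C1 joins back to C5. The motion is a tetrahydropyran ring moving out of its chair. In the chair, O2 on C1 is axial. A chair with an axial group need not be the lower of the ring's two chairs. OrbMol v2 (a neural network potential) gave both geometries and energies.

The forecaster reasoned that leaving the chair forced the ring torsions through near-eclipsed arrangements, mainly along C5-C3 and C7-C6 and around C1. It judged the carbon-oxygen bonds at O4 shorter and the hydrogen-free oxygen cheaper to torsion, and it therefore put the barrier of the plain ether slightly below that of cyclohexane. It took O2 as a small, two-coordinate atom whose weak gauche contacts with the axial hydrogens on C3 and C6 carried only a small penalty. It thought that some of this strain eased as the ring twisted and O2 moved toward a more isoclinal position, which trimmed both the barrier and the end energy slightly. It treated the pyranone ring and its ester as a remote tail on O2 that could rotate away, offering weak contact at most and no significant electronic effect. It committed to a barrier just under that of the plain ether and an end lying well under the barrier.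

Here is what the calculation found. A chair stands at the start and a twist-boat at the end. The ring's puckering amplitude moves from 0.57 Å through 0.57 Å at the top of the barrier to 0.78 Å. The potential mimics ωB97M-V/def2-TZVPD. Now the energies, which answer your question. Gas-phase electronic energy is meant, counted from the starting minimum, if nothing else is said. The path out of the chair crosses a saddle point 10.4 kcal/mol above the start in electronic energy. The path was followed from a single initial conformer. On the barrier in electronic energy the forecaster offered 9.8 kcal/mol, which is 0.6 kcal/mol too low. With vibrations counted, the crossing costs 10.2 kcal/mol as the free energy of activation at 298 K (Grimme's treatment of low modes). Counted from the start, the final form is 5.1 kcal/mol higher in electronic energy. The forecast of 5.0 kcal/mol for the end minus the start in electronic energy turned out 0.1 kcal/mol too low. In free energy at 298 K the end lies at 4.8 kcal/mol against the start. The twist-boat sits behind a barrier of 5.3 kcal/mol in electronic energy for the way back. This is the first leg of a ring inversion; the way on to the other chair was not computed.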